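`C[C:10](=[O:3])[C:1](c1cccnc1)=[C:7]=[O:5].CO[C:2]#[CH:6]`

Let us put both structures on the board and look at the one thing that differs between them: the group on C1. In `C[C:10](=[O:3])[C:1](=[C:7]=[O:5])c1cccnc1` C1 carries a 3-pyridyl ring, and in `C[C:10](=[O:3])[C:1](=[C:7]=[O:5])CC(C)C` the same atom carries an isobutyl group. All the rest stays as drawn. C1 still holds the acetyl carbon C10 with its oxygen O3, and it is still joined to C7, which carries O5. The partner is also the same in both cases: `[CH:6]#[C:2]OC`, with the methoxy group on C2 and a hydrogen on C6.

Now we follow the atoms through the step, here for the 3-pyridyl member: `C[C:10](=[O:3])[C:1](c1cccnc1)=[C:7]=[O:5].CO[C:2]#[CH:6]>>CO[c:2]1[o:3][c:10](C)[c:1](-c2cccnc2)[c:7](=[O:5])[cH:6]1`. O3-C2 forms and C7-C6 forms. The product has a six-membered ring. Five other bonds change their order in the same step: C10-C1, O3-C10, C1-C7, C2-C6 and C7-O5, though C7-O5 is drawn double on both sides and changes only in its computed order. We note where the group stands in all this. C1 is the end of neither new bond, but it is directly bonded to C7, an end of one of them, and two of the bonds that change order meet at C1.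

That leaves us with some open questions. What does this swap on C1 do to the barrier? How does each new bond stand at each transition state? Where does the step end?

We need energies now, and the level is ωB97M-V/def2-TZVP//B3LYP-D3(BJ)/def2-SVP in the gas phase and the energies are given in electronic energy, unless something else is named; a barrier is counted from the separated molecules. From the 3-pyridyl member to the isobutyl member the barrier in electronic energy above the separated molecules at ωB97M-V/def2-TZVP//B3LYP-D3(BJ)/def2-SVP in the gas phase goes up by 1.9 kcal/mol, from 11.0 kcal/mol to 12.9 kcal/mol.

Next we look at each transition state in turn, and for this by bond order is meant the Wiberg bond order in the IAO basis, by charge the IAO charge, at B3LYP-D3(BJ)/def2-SVP. C7 is the neighbour of the atom with the group. The bond to ask about now is C7-C6, and then O3-C2. How do these two stand against each other? At the transition state of the 3-pyridyl member, O3-C2 is less advanced than C7-C6. Turning to the other member, C7-C6 is further along than O3-C2 at the transition state of the isobutyl member. And where on the path do these saddle points sit? In the calculation, the transition state is early in both members.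

What about the progress of each bond and the charges on the four reacting atoms, side by side? Here the two members are about the same in the share of its change in bond order that O3-C2 has made, the share of its change in bond order that C7-C6 has made, the charge on O3, the charge on C7, the charge on C2 and the charge on C6, all at the transition state.

Both members then close the ring, and at that end of the step the reaction energy in electronic energy between the separate, relaxed molecules of the two sides at ωB97M-V/def2-TZVP//B3LYP-D3(BJ)/def2-SVP in the gas phase for the 3-pyridyl member, -73.0 kcal/mol, and that for the isobutyl member, -73.1 kcal/mol, are about the same.

Last, we set a second pair of barriers beside the first: the barrier in electronic energy above the separated molecules at B3LYP-D3(BJ)/def2-SVP in the gas phase for the isobutyl member, 7.2 kcal/mol, is higher than that for the 3-pyridyl member, 5.6 kcal/mol.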